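Begin with what the drawing shows, and ask nothing of it yet. The alkyne `O=[N+]([O-])[C:8]#[C:9]C(F)(F)F` carries a nitro group on C8 and a trifluoromethyl group on C9. The diene `C/[CH:6]=[CH:5]/[CH:1]=[CH2:7]` carries a methyl group on C6, and the diene `O=[N+]([O-])/[CH:6]=[CH:5]/[CH:1]=[CH2:7]` carries a nitro group on that same carbon. Call these the methyl member and the nitro member; the alkyne partner is the same in both. For the methyl member the whole reaction reads `C/[CH:6]=[CH:5]/[CH:1]=[CH2:7].O=[N+]([O-])[C:8]#[C:9]C(F)(F)F>>C[C@@H:6]1[CH:5]=[CH:1][CH2:7][C:8]([N+](=O)[O-])=[C:9]1C(F)(F)F`. Two bonds form, C7-C8 and C6-C9, and the product holds a ring of six atoms. The changed group therefore sits directly on an atom that gains a bond.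

What would that group do to the barrier? The forecaster reasoned that both groups on the alkyne withdrew electron density, so the diene would supply its filled orbital and the alkyne its empty one. A methyl group on C6 should raise the diene's filled orbital and strengthen its interaction with the alkyne. A nitro group there should lower that orbital and leave both diene termini less nucleophilic. The forecaster expected the methyl member to have the lower barrier, and it guessed a figure for the gap.

Energies are given in electronic energy at ωB97M-V/def2-TZVP//B3LYP-D3(BJ)/def2-SVP in the gas phase and a barrier is counted from the separated molecules, unless something else is named. On the direction of the effect, the blind forecast that the methyl member would have the lower barrier holds: the barrier in electronic energy above the separated molecules at ωB97M-V/def2-TZVP//B3LYP-D3(BJ)/def2-SVP in the gas phase for the methyl member, 8.5 kcal/mol, is lower than that for the nitro member, 14.1 kcal/mol. How wide is the separation between the two barriers? The barrier in electronic energy above the separated molecules at ωB97M-V/def2-TZVP//B3LYP-D3(BJ)/def2-SVP in the gas phase of the nitro member lies 5.6 kcal/mol above that of the methyl member. The blind forecast of 4.0 kcal/mol for the gap by which the methyl member would lie below the other, both barriers taken in electronic energy above the separated molecules at ωB97M-V/def2-TZVP//B3LYP-D3(BJ)/def2-SVP in the gas phase, came out 1.6 kcal/mol too small, which counts as a hit.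

What has to be known next is what the two transition states look like. Charges are IAO charges and bond orders are Wiberg bond orders in the IAO basis, at B3LYP-D3(BJ)/def2-SVP. The changed group stands on C6, and the bond to ask about is C6-C9, then C7-C8, the other new bond. How far have these two bonds come, and what charge sits on C6 and C8? The two members are about the same in the mean share of their change in bond order that the two forming bonds have made, the charge on C6, the charge on C8 and the synchronicity, all at the transition state. And where on the path does each saddle point stand? The transition state is early in both members.

That leaves the charges on C9 and C7. At C9, the alkyne carbon that meets C6, the charge on C9 at the transition state of the methyl member, -0.11 e, is more negative than that at the transition state of the nitro member, -0.08 e. At C7, the diene terminus that meets C8, the charge on C7 at the transition state of the methyl member, -0.26 e, is more negative than that at the transition state of the nitro member, -0.22 e.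

Where does the step end? In the product C1-C5 rises to a double bond, C5-C6 drops to a single bond, C7-C1 drops to a single bond and C8-C9 drops from a triple to a double bond. Between the two ends of the step, the reaction energy in electronic energy between the separate, relaxed molecules of the two sides at ωB97M-V/def2-TZVP//B3LYP-D3(BJ)/def2-SVP in the gas phase for the methyl member, -84.7 kcal/mol, is lower than that for the nitro member, -81.0 kcal/mol.

How far do the barriers hang on the level of theory? The barrier in electronic energy above the separated molecules at B3LYP-D3(BJ)/def2-SVP in the gas phase for the methyl member, 2.7 kcal/mol, is lower than that for the nitro member, 8.5 kcal/mol.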